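Study notes, for later use. At the reactant end of the path there are two separate molecules, and the step as drawn is `CC(=O)/[CH:9]=[N+:4](/C)[O-:2].CC(C)O[CH:8]=[CH2:7]>>CC(=O)[C@H:9]1[N:4](C)[O:2][C@@H:8](OC(C)C)[CH2:7]1`. As drawn, from left to right, this step is a 1,3-dipolar cycloaddition of a nitrone to an alkene.

In the left-hand molecule, C9 is double-bonded to N4 and carries one hydrogen and a carbonyl group, and that carbonyl group ends in a methyl group. N4 has a positive formal charge and holds a second methyl group as well as O2, which has the negative formal charge. In the second molecule, C7 is a methylene end, double-bonded to C8, and C8 carries one hydrogen and the isopropoxy group through its oxygen. Reading across the arrow, C9-C7 and O2-C8 are the two bonds that form. C9-N4 drops to a single bond, and C7-C8 drops to a single bond. The drawn product has a ring of five atoms, running C9, N4, O2, C8, C7 and back to C9, with the formal charges gone from N4 and O2. The carbonyl group stays on C9 and the isopropoxy group stays on C8. This path is the exo one, with the isopropoxy group as reference, and s-trans at the carbonyl group on C9.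

Convention for everything below: what follows is electronic energy at B3LYP-D3(BJ)/def2-SVP in the gas phase, with each barrier counted from the complex of the two partners, wherever nothing else is named. Also, by bond order is meant the Wiberg bond order in the IAO basis.

The atoms to watch are C9 and C7 on one side, O2 and C8 on the other. Once 1% of the stretch of the path in which the bonds change lies behind, the electronic energy at B3LYP-D3(BJ)/def2-SVP in the gas phase has come to 4.4 kcal/mol above the complex of the two partners; C9-C7 measures 2.70 Å (bond order 0.06), O2-C8 measures 2.56 Å (0.06).

Where does the transition state lie along this stretch? The transition state lies at 41% of the stretch of the path in which the bonds change. How far have the two forming bonds come there? The two forming bonds have made 35% of their change in bond order at the transition state, on average: by that measure (under 40% early, over 60% late) it is early; where it lies on the way, in per cent of the stretch, is another measure.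

How high is the transition state? The calculation gives a barrier of 12.6 kcal/mol in electronic energy above the complex of the two partners at B3LYP-D3(BJ)/def2-SVP in the gas phase. Beside it stands a barrier of 15.6 kcal/mol in electronic energy above the complex of the two partners at ωB97M-V/def2-TZVP//B3LYP-D3(BJ)/def2-SVP in the gas phase. The path has a single stage.

Now C9, C7, O2 and C8 once more. Once 50% of the stretch of the path in which the bonds change lies behind, the electronic energy at B3LYP-D3(BJ)/def2-SVP in the gas phase has come to 11.4 kcal/mol above the complex of the two partners; C9-C7 measures 2.02 Å (bond order 0.55), O2-C8 measures 2.10 Å (0.38). The path goes on beyond the point at 50% of that stretch: the energy there is still 36.6 kcal/mol above the minimum at the product end of the path. The step has a -25.2 kcal/mol reaction energy in electronic energy between the minima at the two ends of the path at B3LYP-D3(BJ)/def2-SVP in the gas phase.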